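Student: Take `Cc1ccc(C[S@H+:7][SiH2-:9])cc1>>Cc1ccc(C[S:7][SiH3:9])cc1`. How high is the barrier of this step, and how far does the number differ from one level of theory to another?

Tutor: Start with the bonds. Si9-H7 is the new bond, and S7-H7 breaks. Read the left side of the drawing: H7 stands on S7, which also carries Si9 and a methylene carbon leading to the six-membered ring with its methyl group. S7 has a formal positive charge and Si9 a formal negative charge. On the right, the former H7 stands on Si9, and both of these atoms are neutral as drawn. The methylene carbon and the ring are the same on both sides. As drawn, from left to right, this step is a shift of a hydrogen from sulfur to silicon in the Lewis adduct of a silylene with a single thiol molecule, the second half of the insertion into the S-H bond, computed in the gas phase.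

The saddle point and the minima on both sides were optimised at B3LYP-D3(BJ)/def2-SVP, and every other level here is a single point on those geometries. Three questions are open. How high is the barrier at each level? What is the reaction energy at each level? How far does each single point stand from the geometry's own level?

Let us take the barrier. What follows is electronic energy at B3LYP-D3(BJ)/def2-SVP in the gas phase, with each barrier counted from the reactant at its lowest located minimum, wherever nothing else is named. For this hydrogen shift, the calculation finds a 16.1 kcal/mol barrier in electronic energy above the reactant at its lowest located minimum at B3LYP-D3(BJ)/def2-SVP in the gas phase. The first single point gives an 18.2 kcal/mol barrier in electronic energy above the reactant at its lowest located minimum at B3LYP/6-31G(d)//B3LYP-D3(BJ)/def2-SVP in the gas phase. The second single point gives a 17.5 kcal/mol barrier in electronic energy above the reactant at its lowest located minimum at B3LYP-D3(BJ)/def2-TZVP//B3LYP-D3(BJ)/def2-SVP in the gas phase.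

Now compare the two ends of the step, with H7 on S7 and with the former H7 on Si9. The optimised minima have a reaction energy of -43.5 kcal/mol in electronic energy between the reactant and the product, each at its lowest located minimum at B3LYP-D3(BJ)/def2-SVP in the gas phase. The first single point gives a reaction energy of -44.8 kcal/mol in electronic energy between the reactant and the product, each at its lowest located minimum at B3LYP/6-31G(d)//B3LYP-D3(BJ)/def2-SVP in the gas phase. The second gives a reaction energy of -43.7 kcal/mol in electronic energy between the reactant and the product, each at its lowest located minimum at B3LYP-D3(BJ)/def2-TZVP//B3LYP-D3(BJ)/def2-SVP in the gas phase.

That leaves your second question, taken for the barrier and in the same order of levels. For the first single point, going from B3LYP-D3(BJ)/def2-SVP to B3LYP/6-31G(d)//B3LYP-D3(BJ)/def2-SVP, in electronic energy in the gas phase, raises the barrier, counted from the reactant at its lowest located minimum, by 2.1 kcal/mol. For the second, going from B3LYP-D3(BJ)/def2-SVP to B3LYP-D3(BJ)/def2-TZVP//B3LYP-D3(BJ)/def2-SVP, in electronic energy in the gas phase, raises the barrier, counted from the reactant at its lowest located minimum, by 1.4 kcal/mol.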